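The bonds to be made and broken are named by the atom labels of the reaction `C[C@:4]1(c2ccccn2)[CH2:8][C:3](=O)[O:9]1>>C[C:4](c1ccccn1)=[CH2:8].O=[C:3]=[O:9]`. The step drawn here, read from left to right, is a loss of carbon dioxide from a beta-lactone ([2+2] cycloreversion to an alkene). The reactant `C[C@:4]1(c2ccccn2)[CH2:8][C:3](=O)[O:9]1` is a cyclic ester with four atoms in its ring. Its ring oxygen O9 is single-bonded to the carbonyl carbon C3 and to C4, and the methylene carbon C8 links C4 to C3. The carbonyl oxygen stands outside the ring on C3. C4 also carries a methyl group and a pyridine ring, attached through the ring carbon next to the pyridine nitrogen. The product side holds two separate molecules. One, `[CH2:8]=[C:4](C)c1ccccn1`, is an alkene with C8 as its methylene end. The other, `O=[C:3]=[O:9]`, is carbon dioxide, made up of C3, O9 and the carbonyl oxygen of the reactant. The C8-C3 bond breaks, and the C4-O9 bond breaks. C8-C4 rises to a double bond. O9-C3 rises to a double bond, which gives C3 two double bonds to oxygen. C4 is a stereocentre in the reactant as drawn, and in the alkene it is a trigonal carbon with no stereocentre. Reaction energies are differences between the separate, relaxed molecules of the two sides; one set of geometries, optimised at B3LYP-D3(BJ)/def2-SVP, serves both levels; electronic energies in the gas phase are used throughout. From B3LYP-D3(BJ)/def2-SVP to ωB97M-V/def2-TZVP this step's reaction energy goes from -8.1 kcal/mol to -6.0 kcal/mol, a shift of +2.1 kcal/mol. Over 172 counted steps of this class, the median shift is +1.2 kcal/mol, with eight of ten between +0.3 kcal/mol and +1.7 kcal/mol; among those counted, this step lies over that span. For a further step in this class, add 1.2 kcal/mol to its reaction energy at B3LYP-D3(BJ)/def2-SVP to estimate the one at ωB97M-V/def2-TZVP, with a margin of 0.9 kcal/mol (how far the span above reaches from its median); the margin is on the shift between the two levels alone, not on how accurate either level is. This step by the rule: -8.1 kcal/mol plus 1.2 kcal/mol comes to -6.9 kcal/mol, against -6.0 kcal/mol at ωB97M-V/def2-TZVP, 0.9 kcal/mol away, inside the margin; since the margin is the span's longer side, a step beyond the end nearer the median can still lie inside it.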